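Reading the reactant `O=[C:4]1[CH2:3][C@:1](c2ccccc2F)(C(F)(F)F)[O:9]1` from its labels: C1 carries a trifluoromethyl group and a phenyl ring with fluorine on the ring carbon ortho to the attachment point, and its other two neighbours are the methylene carbon C3 and the ring oxygen O9. The product side is `O=[C:4]=[O:9]` plus `Fc1ccccc1[C:1](C(F)(F)F)=[CH2:3]`. As drawn, from left to right, this step is a loss of carbon dioxide from a beta-lactone ([2+2] cycloreversion to an alkene).

The ring of the reactant has four atoms, with C4 as the carbonyl carbon between C3 and O9; the exocyclic oxygen on C4 carries no label. C1 is drawn as a stereocentre with a set configuration, its four substituents all different. The product side has two separate molecules, and no atom on either side carries a formal charge. One product is carbon dioxide, built from C4, O9 and the exocyclic oxygen, with C4 doubly bonded to each oxygen. The other is an alkene: C3 is a terminal methylene, and C1, bearing the aryl ring and the trifluoromethyl group, is its partner in the double bond. C1 has three neighbours there and no stereo mark.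

Two bonds break: C3-C4 and C1-O9, which share no atom. C3-C1 rises to a double bond. O9-C4 rises to a double bond. These two double bonds are what is new on the product side; no pair of atoms is joined there that was apart in the reactant.

One set of geometries, optimised at B3LYP-D3(BJ)/def2-SVP, serves both levels; the energies are electronic, in the gas phase; by reaction energy is meant the difference between the separate, relaxed molecules of the two sides. At B3LYP-D3(BJ)/def2-SVP this step's reaction energy is -9.3 kcal/mol; at ωB97M-V/def2-TZVP it is -8.1 kcal/mol, a shift of +1.2 kcal/mol. Over 172 counted steps of this class, shifts run from +0.3 kcal/mol to +1.7 kcal/mol in eight cases of ten, with a median of +1.2 kcal/mol; this step is among those counted and lies inside that span. As to a further step of the class, add 1.2 kcal/mol to the value at B3LYP-D3(BJ)/def2-SVP, and the result estimates its reaction energy at ωB97M-V/def2-TZVP; the margin is 0.9 kcal/mol (how far the span above reaches from its median); the margin is on the shift between the two levels alone, not on how accurate either level is. On this step -9.3 kcal/mol plus 1.2 kcal/mol gives -8.1 kcal/mol, which is the value computed at ωB97M-V/def2-TZVP to the tenth.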